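`CC(C)[N:4]([C:5](C)=[O:3])[SiH3:8]`

Si8-O3 has to be made and Si8-N4 has to be broken in `CC(C)[N:4]([C:5](C)=[O:3])[SiH3:8]>>CC(C)/[N:4]=[C:5](\C)[O:3][SiH3:8]`. As drawn, from left to right, this step is a 1,3-shift of a silyl group from nitrogen to oxygen. Take nothing on trust and read the drawing atom by atom. On the left, N4 carries three groups: the silyl group through Si8, the isopropyl group, and C5. C5 bears a methyl group and is double-bonded to O3, and O3 has no other partner. On the right, Si8 is bonded to O3 and no longer to N4. N4 now carries the isopropyl group and C5, and N4-C5 rises to a double bond, while C5-O3 drops to a single bond. C5 keeps its methyl group on both sides. Si8 keeps its three hydrogens on both sides. The silyl group thus moves between N4 and O3, and these two atoms are joined through C5 in both drawings. So much the structures say and no more; what the atoms do on the way has to come from the calculation.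

The terms need fixing. Here energies are given in electronic energy at B3LYP-D3(BJ)/def2-SVP in the gas phase, unless something else is named, and a barrier is counted from the minimum at the reactant end of the path. Further, by bond order is meant the Wiberg bond order in the IAO basis.

Now to Si8 and its two neighbours, O3 and N4. What lengths do Si8-O3 and Si8-N4 have on the way up, and what does that point cost? 25% into the stretch of the path in which the bonds change, the electronic energy at B3LYP-D3(BJ)/def2-SVP in the gas phase stands at 8.0 kcal/mol above the minimum at the reactant end of the path; Si8-O3 is 2.09 Å long (bond order 0.27), Si8-N4 is 1.90 Å long (0.67). The path has a single stage.

The atoms to watch remain Si8, O3 and N4. Where on the path does the transition state lie? The transition state lies at 44% of the stretch of the path in which the bonds change. And how high does it stand? The calculation finds a 12.9 kcal/mol barrier in electronic energy above the minimum at the reactant end of the path at B3LYP-D3(BJ)/def2-SVP in the gas phase. Beside that figure stands a 10.6 kcal/mol barrier in electronic energy above the minimum at the reactant end of the path at ωB97M-V/def2-TZVP//B3LYP-D3(BJ)/def2-SVP in the gas phase. How far have the bond changes come at that saddle point? Judged by how far the bond changes have come at the transition state, 52% on average (under 40% early, over 60% late), the transition state is central; the per cent of the stretch says where it lies on the way, which is another measure.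

One more look at Si8: what are Si8-O3 and Si8-N4 on the product side of the transition state? 50% into the stretch of the path in which the bonds change, the electronic energy at B3LYP-D3(BJ)/def2-SVP in the gas phase stands at 12.4 kcal/mol above the minimum at the reactant end of the path; Si8-O3 is 1.88 Å long (bond order 0.52), Si8-N4 is 2.07 Å long (0.41). At 50% of that stretch the path is not yet at its end: the energy there lies 8.1 kcal/mol above the minimum at the product end of the path. The calculation gives a 4.3 kcal/mol reaction energy in electronic energy between the minima at the two ends of the path at B3LYP-D3(BJ)/def2-SVP in the gas phase.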